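In the reaction as drawn, `C/[CH:9]=[N:2]\O.[OH:6][CH2:5][CH3:3]>>[O:6]=[CH2:5].C[CH:9]([NH:2]O)[CH3:3]`, C9 of the oxime bears a methyl group and a hydrogen, and N2 bears a hydroxyl group; in ethanol, C5 bears the methyl carbon C3, the hydroxyl oxygen O6 and two hydrogens, and O6 bears H6. The bonds that change in this step: a carbon-carbon bond forms, a hydrogen-nitrogen bond forms, a carbon-carbon bond breaks, a hydrogen-oxygen bond breaks, a carbon-oxygen single bond becomes a double bond and a carbon-nitrogen double bond becomes a single bond; the members of its class, steps that start from two molecules, drawn from a public data set and recomputed here, share this pattern. In the steps of one class the same bonds change and the same ones share an atom; the members have at most 10 non-hydrogen atoms.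

Neither reactant carries a ring or a formal charge as drawn. C9 and N2 are the two ends of the oxime's double bond, and C5 and O6 are neighbours in ethanol. The carbon C3 is bonded to C5 on the left of the arrow and to C9 on the right: C5-C3 breaks and C3-C9 forms. The hydrogen H6 changes its partner between the same two molecules: O6-H6 breaks and H6-N2 forms. In the ethanol fragment, C5-O6 rises to a double bond, and the fragment becomes formaldehyde. In the oxime, C9-N2 drops to a single bond. At the saddle point the reacting atoms C9, C3, C5, O6, H6 and N2 form a ring of six atoms. The second product is a hydroxylamine: C9 now bears two methyl groups and a hydrogen, and N2 bears the former H6 beside its hydroxyl group.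

In this class two molecules meet at the saddle point; its barriers here are measured from the separated molecules, at B3LYP-D3(BJ)/def2-SVP, on that level's own geometries and harmonic frequencies, each gas ideal at 1 atm, 298.15 K. A Gibbs free energy of activation adds to the electronic barrier the changes in zero-point energy, thermal enthalpy and, times minus the temperature, entropy. This step's barrier: 65.2 kcal/mol in electronic energy, 75.3 kcal/mol in free energy; the correction is +10.1 kcal/mol. At the saddle point the two partners travel and tumble as one body; the free motion that is lost shows in the entropy term, +12.1 kcal/mol by itself. 129 steps of the class are counted: their median correction is +11.1 kcal/mol, and four of five run from +9.9 kcal/mol to +12.4 kcal/mol; this step's correction lies inside that range. On a further step of the class add 11.1 kcal/mol to the electronic barrier and keep a margin of 1.3 kcal/mol: that held in at least four of five counted steps. The rule's answer for this step is 76.3 kcal/mol, the calculated barrier 75.3 kcal/mol; they part by 1.0 kcal/mol: inside the margin. On the same geometries the more reliable ωB97M-V/def2-TZVP gives this step an electronic barrier of 75.2 kcal/mol.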